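Which bonds have to be made and broken in `C[C:2](=O)[OH:9].N[CH:6]=[O:3]>>C[C:2](=O)[O:3][C@@H:6](N)[OH:9]`, and what happens to the barrier of this step between two kinds of calculation on one set of geometries, and what should I allow for on a next step of its class?

Two carbon-oxygen bonds form, a carbon-oxygen bond breaks and a carbon-oxygen double bond becomes a single bond: this step and the other members of its class, steps that start from two molecules, taken from a public data set and computed anew, share this pattern of bonds. Of a structure only the changing bonds, and which of them have an atom in common, decide on membership; 10 non-hydrogen atoms is the largest member's size.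

O9-C6 and C2-O3 are the two bonds to make, C2-O9 is the one to break, and C6-O3 drops to a single bond. One partner is acetic acid, `C[C:2](=O)[OH:9]`. Its carboxyl carbon C2 bears a methyl group, a doubly bonded oxygen and the hydroxyl oxygen O9, which carries the acid's hydrogen. The other partner is formamide, `N[CH:6]=[O:3]`. Its carbon C6 bears a hydrogen, an amino group and the doubly bonded oxygen O3. At the saddle point the reacting atoms C2, O9, C6 and O3 form a ring of four atoms. The product, `C[C:2](=O)[O:3][C@@H:6](N)[OH:9]`, has O3 as a new bridge between C2 and C6, and the hydroxyl group of O9 now stands on C6. C6 bears four different groups there, a hydrogen, the amino group, that hydroxyl group and the acetyl-bearing oxygen O3, and it is drawn as a stereocentre.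

Barriers from the separated molecules, in electronic energy, in the gas phase, on geometries optimised at B3LYP-D3(BJ)/def2-SVP. 49.4 kcal/mol at B3LYP/def2-SVP, 45.4 kcal/mol at B3LYP-D3(BJ)/def2-SVP: this step's barrier moves by -4.0 kcal/mol between the two. The 102 steps of its class computed alike show -4.5 kcal/mol in the median for that change, eight of ten between -6.0 kcal/mol and -3.7 kcal/mol: this step lies inside that span. Take the barrier at B3LYP/def2-SVP of a next step computed alike and add the median of its class; the barrier at B3LYP-D3(BJ)/def2-SVP should lie within 1.5 kcal/mol of that: it held in eight of ten or more of these steps. This step's own barriers, 49.4 kcal/mol at B3LYP/def2-SVP and 45.4 kcal/mol at B3LYP-D3(BJ)/def2-SVP, differ by 4.0 kcal/mol; once the median is added the distance is 0.5 kcal/mol (the sum: 44.9 kcal/mol): within the allowance. This step is one of the 102 steps counted.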